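`Fc1ccc[c:9]([S@@+:8]([CH2-:1])[CH2:7][CH3:5])c1`

The bond to make is H5-C1, and the bonds to break are H5-C5 and C7-S8, in this step: `Fc1ccc[c:9]([S@@+:8]([CH2-:1])[CH2:7][CH3:5])c1>>Fc1ccc[c:9]([S:8][CH3:1])c1.[CH2:7]=[CH2:5]`. Start with the left side. The reactant `[CH2-:1][S@@+:8]([CH2:7][CH3:5])[c:9]1cccc(F)c1` has a sulfur, S8, with a formal plus charge and three carbons on it: the methylene C1 with a formal minus charge, C7 of the ethyl group, and C9 of the fluorinated benzene ring. H5 sits on C5, the outer carbon of that ethyl group. On the right stand the sulfide `[CH3:1][S:8][c:9]1cccc(F)c1` and ethene `[CH2:7]=[CH2:5]`. The drawing has one molecule going in and two coming out, and the hydrogen that moves stays inside that molecule. So H5 has to cross from C5 to C1, which turns C1 into a methyl group on sulfur. C7-S8 has to go as well, which frees the two-carbon unit, and C5-C7 rises to a double bond.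

The step drawn here, read from left to right, is an alpha',beta elimination of a free sulfonium ylide over five centres, the ylide carbon taking the beta hydrogen, giving an alkene and a sulfide. The five centres are C1, S8, C7, C5 and H5.

Three things are open for a chemist who wants to use this step: the place of the transition state, its height, and the way the bonds share the work. For the energies, unless something else is named, barriers are counted from the minimum at the reactant end of the path and given in electronic energy, in the gas phase, at B3LYP-D3(BJ)/def2-SVP. Where a bond's progress comes up, the bond orders are of Wiberg's kind, in the IAO basis.

Where on the way does the transition state lie? 57% of the stretch of the path in which the bonds change lies before the transition state. Watch H5 between C5 and C1, and watch C7-S8: once 57% of the stretch of the path in which the bonds change lies behind, the electronic energy at B3LYP-D3(BJ)/def2-SVP in the gas phase has come to 12.2 kcal/mol above the minimum at the reactant end of the path; H5-C1 measures 1.74 Å (bond order 0.26), H5-C5 measures 1.21 Å (0.70), C7-S8 measures 2.30 Å (0.44).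

How high is the climb to the transition state? The calculation gives a 12.2 kcal/mol barrier at B3LYP-D3(BJ)/def2-SVP in the gas phase, in electronic energy, above the minimum at the reactant end of the path. Beside it stands a 20.6 kcal/mol barrier at ωB97M-V/def2-TZVP//B3LYP-D3(BJ)/def2-SVP in the gas phase, in electronic energy, above the minimum at the reactant end of the path.

How far have the changing bonds come at the transition state? At the transition state the three forming and breaking bonds stand, on average, at 34% of their change in bond order; under 40% counts as early and over 60% as late, so it is early; the per cent of the stretch measures something else, the place on the way.

Now the bonds at H5: do H5-C5 and H5-C1 change together, or one after the other? Along the path H5-C5 and H5-C1 change together. And how does C7-S8 stand against those two at the transition state? At the transition state, C7-S8 is further along than H5-C1, and at the transition state, H5-C5 is less advanced than C7-S8. Along the path the bonds change in one stage.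

Follow H5 and C7-S8 onward: once 98% of the stretch of the path in which the bonds change lies behind, the electronic energy at B3LYP-D3(BJ)/def2-SVP in the gas phase has come to 23.7 kcal/mol below the minimum at the reactant end of the path; H5-C1 measures 1.10 Å (bond order 0.92), H5-C5 measures 2.11 Å (0.03), C7-S8 measures 2.67 Å (0.08).

The point at 98% of that stretch is not the path's end: its energy stands 11.2 kcal/mol above the minimum at the product end of the path. Over the whole step the energy change comes out as a -34.9 kcal/mol reaction energy at B3LYP-D3(BJ)/def2-SVP in the gas phase, in electronic energy, between the minima at the two ends of the path.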